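`CC(=O)[N-:2][N+:3](C)=[CH2:4].C[C:5](C)=[CH2:8]`

Today you follow one ring closure from its start to its end, so look at the bonds. C4-C8 forms and N2-C5 forms; those are the two new bonds. Beside them, C4-N3 drops to a single bond, and C8-C5 drops to a single bond as well. Nothing in the drawing breaks outright.

Now the molecules. One reactant is `CC(=O)[N-:2][N+:3](C)=[CH2:4]`. Read it slowly: N2 carries the formal negative charge and an acetyl group, N3 carries the formal positive charge and a methyl group, and C4 is a methylene end joined to N3 by a double bond. The other reactant is `C[C:5](C)=[CH2:8]`. Here C8 is the methylene end of the alkene and C5 bears two methyl groups. The product is `CC(=O)[N:2]1[N:3](C)[CH2:4][CH2:8][C:5]1(C)C`, a five-membered ring. Trace it with a finger: N2, N3, C4, C8, C5 and back to N2. The acetyl group stays on N2, the methyl group stays on N3, and the two methyl groups stay on C5.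

What is open? You have three questions. Where on the path does the transition state lie? How high is the climb to it? And how does each of the two new bonds stand at the points you visit?

Two conventions, said once, will carry you through. For the energies: unless something else is named, an energy here is an electronic energy at B3LYP-D3(BJ)/def2-SVP in the gas phase, and a barrier is counted from the complex of the two partners. For the bonds: bond orders are Wiberg bond orders in the IAO basis.

Start with the shape of the whole journey. Is there a stop on the way? In the calculation the path runs in one stage. And the position of the top? The computed path has it that the transition state comes at 38% of the stretch of the path in which the bonds change, and judged by how far the bond changes have come, the transition state is early.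

How high is that top? The saddle point stands at a barrier of 10.2 kcal/mol in electronic energy above the complex of the two partners at B3LYP-D3(BJ)/def2-SVP in the gas phase. A second energy on the same geometry yields a barrier of 15.0 kcal/mol in electronic energy above the complex of the two partners at ωB97M-V/def2-TZVP//B3LYP-D3(BJ)/def2-SVP in the gas phase.

Now walk on past the top. What do you look at? Keep your eyes on two distances, the one between the two methylene carbons and the one between the acylated nitrogen and the carbon with two methyl groups. Beyond the saddle point, at 51% of the stretch of the path in which the bonds change the electronic energy at B3LYP-D3(BJ)/def2-SVP in the gas phase is 7.0 kcal/mol above the complex of the two partners, with C4-C8 at 1.91 Å (bond order 0.65), N2-C5 at 2.32 Å (0.35).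

Each new bond also has its own milestone, and you can note both. By the computed bond orders, C4-C8 reaches half of its change at 43% of the stretch of the path in which the bonds change, and N2-C5 reaches half of its change at 62% of that stretch.

What remains to inspect? Go to the product end of the stretch, where the ring of the drawing has its five members in place. Look again at the same two contacts, and ask how each distance and bond order stands there, and where the energy has arrived relative to the complex. The optimised path has its answer: at 99% of the stretch of the path in which the bonds change the electronic energy at B3LYP-D3(BJ)/def2-SVP in the gas phase is 26.1 kcal/mol below the complex of the two partners, with C4-C8 at 1.54 Å (bond order 0.98), N2-C5 at 1.67 Å (0.84).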